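Two structures differ here in one group: `C=C/[CH:1]=[N+:7](\C)[CH2-:3]` carries a vinyl group on C1, and `CC(=O)/[CH:1]=[N+:7](\C)[CH2-:3]` carries an acetyl group on C1. Each meets the same alkene, `CO[CH:9]=[CH2:6]`, which bears a methoxy group on C9. The vinyl member is drawn in full as `C=C/[CH:1]=[N+:7](\C)[CH2-:3].CO[CH:9]=[CH2:6]>>C=C[C@H:1]1[N:7](C)[CH2:3][CH2:6][C@H:9]1OC`. In both members N7 stands between C1 and C3 and carries a methyl group, and C3 is a methylene end. C1-C9 and C3-C6 form, while the double bonds C9-C6 and C1-N7 drop to single bonds. The products are `C=C[C@@H:1]1[C@H:9](OC)[CH2:6][CH2:3][N:7]1C` and `CO[C@H:9]1[CH2:6][CH2:3][N:7](C)[C@H:1]1C(C)=O`. The group that varies stands on C1, an atom that gains a bond.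

What should that change do to the barrier? The forecaster reasoned that the methoxy-bearing alkene would pair best with a partner whose empty frontier orbital would sit low. It reasoned that the acetyl group would pull that orbital down further than the vinyl group would. The forecaster concluded that the acetyl member would have the lower barrier and guessed a size for the gap.

Unless something else is named, an energy here is an electronic energy at ωB97M-V/def2-TZVP on geometries from B3LYP-D3(BJ)/def2-SVP in the gas phase, and a barrier is counted from the separated molecules. For the direction of the effect, the blind forecast that the acetyl member would have the lower barrier does not hold: the barrier in electronic energy above the separated molecules at ωB97M-V/def2-TZVP//B3LYP-D3(BJ)/def2-SVP in the gas phase for the acetyl member, 7.3 kcal/mol, is higher than that for the vinyl member, 4.8 kcal/mol. The blind forecast of 3.0 kcal/mol for the gap by which the acetyl member would lie below the other, both barriers taken in electronic energy above the separated molecules at ωB97M-V/def2-TZVP//B3LYP-D3(BJ)/def2-SVP in the gas phase, came out 5.5 kcal/mol too large. In the calculation, the barrier in electronic energy above the separated molecules at ωB97M-V/def2-TZVP//B3LYP-D3(BJ)/def2-SVP in the gas phase of the vinyl member lies 2.5 kcal/mol below that of the acetyl member. Next to this, the barrier in electronic energy above the separated molecules at B3LYP-D3(BJ)/def2-SVP in the gas phase for the acetyl member, 2.4 kcal/mol, and that for the vinyl member, 1.5 kcal/mol, are about the same.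

What do the two transition states look like? In the vinyl member the reacting atoms form a ring of five atoms in an endo transition state. The acetyl member has an endo transition state, with the carbonyl group turned s-cis to the reacting C1-N7 double bond beside it. Charges are IAO charges and bond orders are Wiberg bond orders in the IAO basis, at B3LYP-D3(BJ)/def2-SVP.

What happens at the carbon that bears the group? Around that carbon, the charge on C1 at the transition state of the vinyl member, -0.14 e, is more positive than that at the transition state of the acetyl member, -0.21 e. Across the forming bond, on the methoxy-bearing carbon, the charge on C9 at the transition state of the vinyl member, 0.03 e, is more negative than that at the transition state of the acetyl member, 0.06 e.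

What of the other new bond? C3-C6 joins the two methylene ends, away from the varied group. At the transition state of the acetyl member, C3-C6 is further along than C1-C9.

How evenly do the two new bonds form? For this measure, the synchronicity at the transition state of the acetyl member, 0.72, is smaller than that at the transition state of the vinyl member, 0.83. Two further measures can be set beside it: the two members are about the same in the mean share of their change in bond order that the two forming bonds have made and the charge on C6, all at the transition state. Along the path, the transition state is early in both members.

Where does the step end? Once the ring has closed, the reaction energy in electronic energy between the separate, relaxed molecules of the two sides at ωB97M-V/def2-TZVP//B3LYP-D3(BJ)/def2-SVP in the gas phase for the acetyl member, -57.4 kcal/mol, is higher than that for the vinyl member, -64.8 kcal/mol.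

One atom remains, the methylene carbon of the varied partner. On this carbon, the charge on C3 at the transition state of the acetyl member, -0.18 e, is more positive than that at the transition state of the vinyl member, -0.23 e.

Does the charge on C3 at the transition state go along with the barrier in this pair?

In this pair the lower barrier in electronic energy above the separated molecules at ωB97M-V/def2-TZVP//B3LYP-D3(BJ)/def2-SVP in the gas phase goes with the more negative charge on C3 at the transition state.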